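Let us start with what the forecaster could see, and what not. It saw the two drawn molecules, the list of bonds that change, the level and the medium. It saw no energy, no length and no bond order. We put the same drawings on the board: `c1ccc([CH:8]=[N+:7]=[N-:2])cc1.C[C:5]1=[CH:6]C(=O)OC1=O>>C[C@@:5]12C(=O)OC(=O)[C@@H:6]1[C@H:8](c1ccccc1)[N:7]=[N:2]2`. To fix the names, partner A is `[N-:2]=[N+:7]=[CH:8]c1ccccc1`, which bears N2, N7 and C8, and partner B is `C[C:5]1=[CH:6]C(=O)OC1=O`, which bears C5 and C6.

What can we read off the drawing? In partner A the carbon C8 carries a phenyl group and a hydrogen, and it is joined to N7, which is joined to the terminal N2. N7 is drawn with a positive formal charge and N2 with a negative one. Partner B is a five-membered cyclic anhydride with a double bond between C5 and C6. C5 carries a methyl group, C6 a hydrogen, and each of them is attached to a carbonyl carbon. In the product, C8-C6 is a new bond and N2-C5 is a new bond. A second five-membered ring has closed, made of C5, C6, C8, N7 and N2, and it shares the C5 and C6 edge with the anhydride ring.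

Now the forecast. The forecaster reasoned that C8 is the nucleophilic end of partner A and that N2 is the weaker end. It thought that both carbonyl groups make the alkene of partner B electron-poor, so that the filled orbital at C8 would push into the empty orbital of the alkene. The forecaster argued that the methyl group on C5 donates weakly into the double bond, which should concentrate the electrophilic character on C6 (probably a mistake, since such donation tends to make C6 the more electron-rich of the two carbons). The contact of C8 with C6 was therefore expected to be the tighter one at the saddle point. The contact of N2 with the methyl-bearing C5 was expected to be still long there. On the energy, the forecaster reasoned that the phenyl group stabilises partner A by delocalisation, which should make the climb somewhat steeper. It thought that the activated anhydride would more than compensate. The forecaster argued that making two sigma bonds and a ring at the cost of pi bonds releases energy, so that the transition state should sit on the reactant side.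

Then we turn to the calculation, and we begin with geometry. As to the course of the path, the path has a single stage, and the reacting atoms form a ring of five atoms at the saddle point. The optimised saddle point has C8-C6 measuring 2.19 Å at the transition state. The forecast of 2.20 Å for C8-C6 is 0.01 Å longer than the calculated value and counts as a hit. The other contact comes next: we find N2-C5 measuring 2.19 Å. On that nitrogen-carbon distance, the forecast of 2.70 Å for N2-C5 is 0.51 Å longer than the calculated value. For scale, the finished ring has C8-C6 measuring 1.57 Å at the product end of the path and N2-C5 measuring 1.51 Å.

How far have the bonds come in electronic terms? A word on the measure beforehand: by bond order is meant the Wiberg bond order in the IAO basis, by charge the IAO charge, at B3LYP-D3(BJ)/def2-SVP. On that measure the saddle point carries a bond order of 0.37 for C8-C6 at the transition state and a bond order of 0.32 for N2-C5. Across the pair, the two forming bonds have made 36% of their change in bond order on average. The calculation also assigns a synchronicity of 0.92 at the transition state. Concerning the place of the saddle point along the path, the blind forecast that the transition state would be early holds: the saddle point is early.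

What passes between the two molecules at that point? In the computed charges, partner A has given up 0.21 e of charge at the transition state. The frontier orbitals can be set beside this: the gap from the HOMO of partner B to the LUMO of partner A at B3LYP-D3(BJ)/def2-SVP, 6.5 eV, is larger than the gap from the HOMO of partner A to the LUMO of partner B at B3LYP-D3(BJ)/def2-SVP, 2.6 eV.

That leaves the height of the climb. Our convention: barriers are counted from the separated molecules; unless something else is named they are given in electronic energy, in the gas phase, at M06-2X/def2-TZVP//B3LYP-D3(BJ)/def2-SVP. We can take the climb apart at the level of the geometry, where the 20.9 kcal/mol of electronic energy to distort partner A, the 9.9 kcal/mol of electronic energy to distort partner B and the electronic interaction energy of -25.0 kcal/mol between them add up to the barrier of 5.8 kcal/mol in electronic energy above the separated molecules at B3LYP-D3(BJ)/def2-SVP in the gas phase. The methods on the board spread out as follows: with the saddle point and the minima on both sides kept as optimised at B3LYP-D3(BJ)/def2-SVP, the barrier in electronic energy above the separated molecules in the gas phase comes to 5.8 kcal/mol at B3LYP-D3(BJ)/def2-SVP, 8.1 kcal/mol at PBE0-D3(BJ)/def2-TZVP, 9.8 kcal/mol at ωB97M-V/def2-TZVP, 9.2 kcal/mol at ωB97X-D/def2-SVP and 12.3 kcal/mol at M06-2X/def2-TZVP. The blind forecast of 9.0 kcal/mol for the barrier in electronic energy above the separated molecules at M06-2X/def2-TZVP//B3LYP-D3(BJ)/def2-SVP in the gas phase lies 3.3 kcal/mol under the calculated value.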